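`Brc1ccc([C:1]2=[CH:4][CH:3]=[CH:2][C@@H:9]2[SiH3:7])cc1`

The question is what happens to the shift of a silyl group around a ring when the 4-bromophenyl group on C1 is exchanged for a fluoro group.

Both reactants, `[SiH3:7][C@H:9]1[CH:2]=[CH:3][CH:4]=[C:1]1c1ccc(Br)cc1` and `F[C:1]1=[CH:4][CH:3]=[CH:2][C@H:9]1[SiH3:7]`, are five-membered carbon rings with two double bonds in the ring. In each, the silyl group sits on C9, a saturated ring carbon that also bears a hydrogen. The varied group sits on the neighbouring C1, one end of the drawn C1-C4 double bond. For the 4-bromophenyl member the step is `Brc1ccc([C:1]2=[CH:4][CH:3]=[CH:2][C@@H:9]2[SiH3:7])cc1>>Brc1ccc([C@:1]2([SiH3:7])[CH:9]=[CH:2][CH:3]=[CH:4]2)cc1`, and for the fluoro member it is `F[C:1]1=[CH:4][CH:3]=[CH:2][C@H:9]1[SiH3:7]>>F[C@:1]1([SiH3:7])[CH:4]=[CH:3][CH:2]=[CH:9]1`. The silicon atom moves between the two neighbouring carbons: Si7-C1 forms and Si7-C9 breaks. In the same step C9-C2 rises to a double bond and C4-C3 rises to a double bond, while C1-C4 drops to a single bond and C3-C2 drops to a single bond. The varied group thus stands directly on an atom that gains a bond, and one bond away from C9, the atom that loses one.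

What does the exchange do to the barrier? What does each transition state look like, and where does each step end?

The level is ωB97M-V/def2-TZVP//B3LYP-D3(BJ)/def2-SVP in the gas phase and the energies are given in electronic energy, unless something else is named; a barrier is counted from the reactant at its lowest located minimum. For the silyl shift, from the fluoro member to the 4-bromophenyl member the barrier in electronic energy above the reactant at its lowest located minimum at ωB97M-V/def2-TZVP//B3LYP-D3(BJ)/def2-SVP in the gas phase goes down by 3.7 kcal/mol, from 18.2 kcal/mol to 14.5 kcal/mol.

Next comes the transition state of each member. By bond order is meant the Wiberg bond order in the IAO basis, at B3LYP-D3(BJ)/def2-SVP. The group stands on C1. The bond to ask about is Si7-C1, which forms on that atom. How far has it come in each member? The next bond is Si7-C9, which breaks at the neighbouring C9. How far has that one come, and how evenly do the two change? In the calculation, the two members are about the same in the mean share of their change in bond order that the two forming and breaking bonds have made, the share of its change in bond order that Si7-C1 has made, the share of its change in bond order that Si7-C9 has made and the synchronicity, all at the transition state. On the path from reactant to product, the transition state is central in both members.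

Where does each step end? Each product, `[SiH3:7][C:1]1(c2ccc(Br)cc2)[CH:9]=[CH:2][CH:3]=[CH:4]1` and `F[C:1]1([SiH3:7])[CH:4]=[CH:3][CH:2]=[CH:9]1`, carries the silyl group and the varied group on C1, and its ring double bonds now run along C9-C2 and C4-C3. For the end of the step, the reaction energy in electronic energy between the separate, relaxed molecules of the two sides at ωB97M-V/def2-TZVP//B3LYP-D3(BJ)/def2-SVP in the gas phase for the 4-bromophenyl member, 5.4 kcal/mol, is lower than that for the fluoro member, 8.4 kcal/mol.

As a second look at the two barriers, the barrier in electronic energy above the reactant at its lowest located minimum at B3LYP-D3(BJ)/def2-SVP in the gas phase for the fluoro member, 19.8 kcal/mol, is higher than that for the 4-bromophenyl member, 17.2 kcal/mol.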